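What sits on the reacting atoms? In `Cl[C:4]([CH:1]=[CH2:9])=[CH2:2]` a chlorine atom stands on C4, which is double-bonded to the methylene end C2 and single-bonded to C1. C1 in turn is double-bonded to the methylene end C9. In `Fc1ccc(C[CH:3]=[O:8])cc1` the aldehyde carbon C3 is double-bonded to O8 and carries a fluorobenzyl group through its methylene link.

What happens to them? The step as drawn is `Cl[C:4]([CH:1]=[CH2:9])=[CH2:2].Fc1ccc(C[CH:3]=[O:8])cc1>>Fc1ccc(C[C@@H:3]2[CH2:2][C:4](Cl)=[CH:1][CH2:9][O:8]2)cc1`. C2-C3 forms and C9-O8 forms. C2-C4 drops to a single bond, C4-C1 rises to a double bond, C1-C9 drops to a single bond, and C3-O8 drops to a single bond. The product, `Fc1ccc(C[C@@H:3]2[CH2:2][C:4](Cl)=[CH:1][CH2:9][O:8]2)cc1`, holds a ring of six atoms with O8 in it and the chlorine still on C4.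

The step drawn here, read from left to right, is a hetero-Diels-Alder reaction of a diene with a heterodienophile.

What should these structures cost and release? The forecaster reasoned that an aliphatic aldehyde with no acid to activate it would be a partner of modest electronic complementarity for the diene. It argued that the chlorine on C4 would neither speed nor slow the step by much. The forecaster assumed that the diene would pay a small cost to adopt the conformation that closes the ring. One would expect a barrier above that of an all-carbon cycloaddition. The forecaster pictured two pi bonds becoming two sigma bonds. It expected the new carbon-oxygen bond to be strong. The loss of the carbonyl pi bond and of the diene conjugation should count against that gain. The forecaster expected a clearly exothermic step all the same.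

How high is the barrier, then? The level is ωB97M-V/def2-TZVP//B3LYP-D3(BJ)/def2-SVP in the gas phase, the energies are given in electronic energy and a barrier is counted from the separated molecules, unless something else is named. The calculation arrives at a barrier of 23.5 kcal/mol in electronic energy above the separated molecules at ωB97M-V/def2-TZVP//B3LYP-D3(BJ)/def2-SVP in the gas phase. The blind forecast of 28.0 kcal/mol for the barrier in electronic energy above the separated molecules at ωB97M-V/def2-TZVP//B3LYP-D3(BJ)/def2-SVP in the gas phase came out 4.5 kcal/mol too high.

Does that number stay put when the structures stay put and the method changes? With the saddle point and the minima on both sides kept as optimised at B3LYP-D3(BJ)/def2-SVP, the barrier in electronic energy above the separated molecules in the gas phase comes to 17.4 kcal/mol at B3LYP-D3(BJ)/def2-SVP, 25.5 kcal/mol at B3LYP/6-31G(d), 21.7 kcal/mol at B3LYP-D3(BJ)/def2-TZVP, 19.6 kcal/mol at M06-2X/6-31G(d) and 23.5 kcal/mol at ωB97M-V/def2-TZVP.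

How does each method stand against the one that made the geometries? For the first of them, set against B3LYP-D3(BJ)/def2-SVP, B3LYP/6-31G(d)//B3LYP-D3(BJ)/def2-SVP raises the barrier, counted from the separated molecules, by 8.1 kcal/mol; both barriers are in electronic energy in the gas phase. Next, set against B3LYP-D3(BJ)/def2-SVP, B3LYP-D3(BJ)/def2-TZVP//B3LYP-D3(BJ)/def2-SVP raises the barrier, counted from the separated molecules, by 4.3 kcal/mol; both barriers are in electronic energy in the gas phase. Finally, set against B3LYP-D3(BJ)/def2-SVP, M06-2X/6-31G(d)//B3LYP-D3(BJ)/def2-SVP raises the barrier, counted from the separated molecules, by 2.2 kcal/mol; both barriers are in electronic energy in the gas phase.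

What does a surrounding continuum do to the climb? Two models of one solvent come up here: going from the gas phase to a conductor-like polarizable continuum model of acetonitrile at B3LYP-D3(BJ)/def2-SVP, in electronic energy, raises the barrier, counted from the separated molecules, by 2.0 kcal/mol, and going from the gas phase to the SMD (solvation model based on density) continuum model of acetonitrile at B3LYP-D3(BJ)/def2-SVP, in electronic energy, raises the barrier, counted from the separated molecules, by 1.6 kcal/mol. A second solvent gets the same treatment: going from the gas phase to a conductor-like polarizable continuum model of toluene at B3LYP-D3(BJ)/def2-SVP, in electronic energy, raises the barrier, counted from the separated molecules, by 1.1 kcal/mol, and going from the gas phase to the SMD (solvation model based on density) continuum model of toluene at B3LYP-D3(BJ)/def2-SVP, in electronic energy, raises the barrier, counted from the separated molecules, by 1.1 kcal/mol.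

Where does the step lead? The path ends with a reaction energy of -22.7 kcal/mol in electronic energy between the minima at the two ends of the path at B3LYP-D3(BJ)/def2-SVP in the gas phase. The same path shows a reaction energy of -25.5 kcal/mol in electronic energy between the minima at the two ends of the path at ωB97M-V/def2-TZVP//B3LYP-D3(BJ)/def2-SVP in the gas phase. The two sides have a reaction energy of -29.6 kcal/mol in electronic energy between the separate, relaxed molecules of the two sides at ωB97M-V/def2-TZVP//B3LYP-D3(BJ)/def2-SVP in the gas phase. The blind forecast of -20.0 kcal/mol for the reaction energy in electronic energy between the separate, relaxed molecules of the two sides at ωB97M-V/def2-TZVP//B3LYP-D3(BJ)/def2-SVP in the gas phase came out 9.6 kcal/mol too high.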